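The isopropyl member: `CC(C)[C:7]([O:4][CH2:9][CH:1]=[CH2:2])=[S:5]>>CC(C)[C:7](=[O:4])[S:5][CH2:2][CH:1]=[CH2:9]`

The 4-methoxyphenyl member: `COc1ccc([C:7]([O:4][CH2:9][CH:1]=[CH2:2])=[S:5])cc1>>COc1ccc([C:7](=[O:4])[S:5][CH2:2][CH:1]=[CH2:9])cc1`

One class holds both reactions shown: taken from left to right as drawn, either one is a [3,3] rearrangement of an O-allylic thiono compound to the S-allylic thiolo compound, drawn as one step.

The isopropyl member and the 4-methoxyphenyl member share six labelled atoms and everything the drawing does to them. Left-hand side of each: the thiono compound, with the allyl chain on O4 through C9, and S5 as the doubly bonded atom on C7. Right-hand side of each: the thiolo compound, with the allyl chain on S5 through C2, and O4 as the doubly bonded atom on C7. Bond changes, once for both: S5-C2 forms and O4-C9 breaks. C7-O4 rises to a double bond and S5-C7 drops to a single bond. C9-C1 rises to a double bond and C1-C2 drops to a single bond. The one thing changed between the members is the group on C7: isopropyl in the isopropyl member, 4-methoxyphenyl in the 4-methoxyphenyl member. On both sides of each reaction that group sits directly on C7, an atom whose bonds change. In the 4-methoxyphenyl group, a ring carbon is the attachment point, and the methoxy group stands across the ring from it.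

Structures are not part of the comparison: reactants and products are those of B3LYP-D3(BJ)/def2-SVP, and so are the harmonic frequencies; a difference of 1.0 kcal/mol or less is too close to call; above that, the lower reaction energy is the more negative or less positive one; the level B3LYP-D3(BJ)/def2-SVP and the gas phase are common to the four reaction energies; both reaction energies are defined alike: the difference between the reactant and the product, each at its lowest located minimum, with the left-hand side subtracted; free energy is meant at 298.15 K, with each molecule as an ideal gas at 1 atm.

In electronic energy the reaction energy of the isopropyl member is -12.3 kcal/mol and that of the 4-methoxyphenyl member -10.8 kcal/mol, so that the isopropyl member lies 1.5 kcal/mol lower.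

The reaction energies in free energy are -13.9 kcal/mol (the isopropyl member) and -11.7 kcal/mol (the 4-methoxyphenyl member), so that the isopropyl member lies 2.2 kcal/mol lower.

On paper, the 4-methoxyphenyl member's reaction forwards and the isopropyl member's backwards add up to an exchange, whose energy is the 4-methoxyphenyl member's reaction energy less the isopropyl member's.

From electronic energy to free energy, -1.6 kcal/mol is the shift of the isopropyl member's reaction energy and -0.9 kcal/mol that of the 4-methoxyphenyl member's; the difference was +1.5 kcal/mol and becomes +2.2 kcal/mol: a change of 0.7 kcal/mol.

Within the class (155 counted pairs from 135 reactions), a reaction energy shifts by 0.9 kcal/mol in the median, a difference by 0.6 kcal/mol (sizes only); eight in ten differences change by 1.2 kcal/mol at most; ranking is possible in electronic energy for 72 pairs: in free energy the ranking comes out the same in 55, opposite in 1, too close to call in 16; this pair was itself counted for the class.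

If a pair is a new one of this class, estimate the difference in free energy by the one in electronic energy; eight times out of ten the two lie within 1.2 kcal/mol; the lower member stays the lower in 55 of 72 pairs that can be ranked; a difference changes by 0.6 kcal/mol in the median, a reaction energy on its own shifts by 0.9 kcal/mol: more, though not twice as much; whether the harmonic treatment is right in itself, these counts do not say.

Carried over unchanged, this pair's difference would be off by 0.7 kcal/mol, within the 1.2 kcal/mol allowed; the ranking is the same both times: the isopropyl member lies lower in electronic energy and in free energy.

How often such an estimate holds was counted on some computed cases of the class; for further cases it may hold less often.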